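On seeing `C[Si](C)(C)[C:2]([CH2:5][C@H:1](F)[CH:9]=[CH2:8])=[CH2:6]>>C[Si](C)(C)[C:2](=[CH2:5])[CH2:6][CH2:8]/[CH:9]=[CH:1]/F`, the forecaster pictured six carbons in a single cyclic array of shifting electrons. The step drawn here, read from left to right, is a Cope rearrangement.

The drawing fixes the cast. C1 bears the fluorine and is bonded to C5 and to C9. C9 is doubly bonded to the terminal carbon C8. C2 bears the trimethylsilyl group, is bonded to C5 and is doubly bonded to the terminal carbon C6. C8-C6 forms and C1-C5 breaks. C8-C9 and C2-C6 each drop to a single bond, while C9-C1 and C5-C2 each rise to a double bond. The product thus carries a trans vinyl fluoride at one end of its chain and keeps the silicon on a doubly bonded carbon at the other.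

The forecaster reasoned that the trimethylsilyl group on C2 would favour a somewhat looser transition state. It argued that silicon should support odd-electron character on the adjacent carbon, but this is probably a mistaken reason for looseness: C2 is the middle carbon of its allyl unit, where radical support favours a tighter, diyl-like structure. On the forecaster's argument, both partial bonds would be long, and the two halves would carry some allyl-radical character. The forecaster thought that the fluorine on C1 would modestly support a developing partial radical on that carbon. It therefore expected C1-C5 to be a little more advanced than C8-C6, with the breaking bond the longer of the two and the forming bond a bit shorter. The forecaster judged the trade of a terminal vinyl group for a fluoroalkene to be roughly thermoneutral, so the transition state should lie close to the midpoint and count as central. The forecaster expected the substituents to modulate the barrier only moderately. It expected a barrier somewhat beneath that of the unsubstituted parent.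

Turning to energies, energies are given in electronic energy at ωB97M-V/def2-TZVP//B3LYP-D3(BJ)/def2-SVP in the gas phase and a barrier is counted from the reactant at its lowest located minimum, unless something else is named. How high is the climb? The calculation arrives at a barrier that comes to 39.2 kcal/mol in electronic energy above the reactant at its lowest located minimum at ωB97M-V/def2-TZVP//B3LYP-D3(BJ)/def2-SVP in the gas phase. The blind forecast of 30.0 kcal/mol for the barrier in electronic energy above the reactant at its lowest located minimum at ωB97M-V/def2-TZVP//B3LYP-D3(BJ)/def2-SVP in the gas phase lies 9.2 kcal/mol under the calculated value. The step as a whole comes with a 1.8 kcal/mol reaction energy in electronic energy between the reactant and the product, each at its lowest located minimum at ωB97M-V/def2-TZVP//B3LYP-D3(BJ)/def2-SVP in the gas phase.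

Now the bond that closes. The optimised path has C8-C6 at 1.54 Å at the product end of the path, beside C8-C6 at 2.06 Å at the transition state. The forecast of 1.98 Å for C8-C6 is 0.08 Å shorter than the calculated value and counts as a hit.

The bond that is lost comes next. Its two lengths are C1-C5 at 1.54 Å at the reactant end of the path and C1-C5 at 2.04 Å at the transition state. The forecast of 2.10 Å for C1-C5 is 0.06 Å longer than the calculated value and counts as a hit. Set side by side, C8-C6 at the transition state, 2.06 Å, and C1-C5, 2.04 Å, are about the same.

For the electronic description of the same structure, charges are IAO charges and bond orders are Wiberg bond orders in the IAO basis, at B3LYP-D3(BJ)/def2-SVP. The two bonds in play carry C8-C6 with a bond order of 0.49 at the transition state and C1-C5 with a bond order of 0.48. Within the rest of the six-carbon array stand C9-C1 with a bond order of 1.38 and C5-C2 with a bond order of 1.41. Beside these appear C8-C9 with a bond order of 1.43 and C2-C6 with a bond order of 1.41.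

The charges can be read atom by atom. The calculation sets C1 with a charge of 0.20 e at the reactant end of the path beside C1 with a charge of 0.18 e at the transition state. Alongside stands C5 with a charge of -0.25 e at the reactant end of the path, paired with C5 with a charge of -0.26 e at the transition state. The two termini of the closing bond show C8 with a charge of -0.28 e at the reactant end of the path, paired with C8 with a charge of -0.25 e at the transition state, and C6 with a charge of -0.27 e at the reactant end of the path, paired with C6 with a charge of -0.24 e at the transition state.

How far have the bonds come at the saddle point? C8-C6 has made 50% of its change in bond order, and C1-C5 has made 50% of its change in bond order. The structure has a synchronicity of 0.99 at the transition state. The path runs in one stage. The blind forecast that the transition state would be central holds: the saddle point is central.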